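Notes to self on this step: `CC(C)/[CH:6]=[S+:7]/[O-:5].C[C:4]#[C:8]c1ccco1>>CC(C)[C@@H:6]1[S:7][O:5][C:8](c2ccco2)=[C:4]1C`.

Looking at these structures, the forecaster pictured C6, S7 and O5 as a three-atom dipole and C4 and C8 as the two-atom component, closing one five-membered ring.

As drawn, from left to right, this step is a 1,3-dipolar cycloaddition of a sulfine (a thiocarbonyl oxide) to an alkyne.

Partner A is `CC(C)/[CH:6]=[S+:7]/[O-:5]`, which bears O5, C6 and S7, and partner B is `C[C:4]#[C:8]c1ccco1`, which bears C4 and C8.

Reading the drawing: partner A carries an isopropyl group on C6, a double bond from C6 to S7, a formal positive charge on S7 and a formal negative charge on O5. Partner B carries a methyl group on C4 and a furan ring on C8, with the triple bond between those two carbons. In the product the ring runs C6, S7, O5, C8, C4 and back to C6. Two bonds form, C6-C4 and O5-C8. C6-S7 drops to a single bond, and C4-C8 drops to a double bond. The isopropyl group stays on C6, the methyl group on C4 and the furan ring on C8.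

The forecaster reasoned that C6 would be the electrophilic end of the dipole and O5 the nucleophilic end. It expected the furyl group to push density toward C4 and to stabilise positive character at C8. The forecaster inferred that C4 should reach toward C6 and O5 toward C8. The carbon-carbon bond was expected to lead, at a distinctly shorter distance than the carbon-oxygen bond. The forecaster thought the carbon-oxygen bond should lag because oxygen would be a poor radical-like partner, and it reasoned that the furyl group would keep C8 comfortable with incomplete bonding. The forecaster argued that sulfines were modest dipoles and alkynes poor dipolarophiles. It reasoned that the loss of translational and rotational freedom at standard state should come on top of the electronic barrier. The forecaster judged that the transition state should be central because the alkyne would be strongly distorted and both bonds partly made.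

Now to the calculation, geometry before energy. Start with the carbon-carbon contact. The optimised saddle point has C6-C4 measuring 2.13 Å at the transition state, to be set beside C6-C4 measuring 1.52 Å at the product end of the path. The blind forecast of 2.15 Å for C6-C4 at the transition state came out 0.02 Å too long, which counts as a hit.

Now the other new bond. The computed geometry has O5-C8 measuring 2.40 Å, to be set beside O5-C8 measuring 1.37 Å at the product end of the path. The blind forecast of 2.45 Å for O5-C8 at the transition state came out 0.05 Å too long, which counts as a hit.

Next, the bonding at that same saddle point. Bond orders are Wiberg bond orders in the IAO basis and charges are IAO charges, at B3LYP-D3(BJ)/def2-SVP. In those terms the structure carries a bond order of 0.40 for C6-C4 at the transition state and a bond order of 0.19 for O5-C8. The bonds already present in the partners show a bond order of 1.30 for C6-S7, a bond order of 2.34 for C4-C8 and a bond order of 1.18 for S7-O5.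

How far have the two new bonds come? C6-C4 stands at 40% of its change in bond order, and O5-C8 stands at 18% of its change in bond order. The two forming bonds have made 29% of their change in bond order on average. The calculation adds a synchronicity of 0.63 at the transition state. The blind forecast that the transition state would be central does not hold: the transition state is early.

Then the frontier orbitals of the separate molecules. Partner A has the HOMO of partner A at -6.6 eV at B3LYP-D3(BJ)/def2-SVP and the LUMO of partner A at -1.9 eV at B3LYP-D3(BJ)/def2-SVP. Partner B has the HOMO of partner B at -5.9 eV at B3LYP-D3(BJ)/def2-SVP and the LUMO of partner B at -0.6 eV at B3LYP-D3(BJ)/def2-SVP. The gap from the HOMO of partner A to the LUMO of partner B at B3LYP-D3(BJ)/def2-SVP, 6.1 eV, is larger than the gap from the HOMO of partner B to the LUMO of partner A at B3LYP-D3(BJ)/def2-SVP, 3.9 eV. As for the charge that has moved between the two, partner B has given up 0.07 e of charge at the transition state, and partner A has taken up 0.07 e of charge at the transition state.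

Energies last. The level is ωB97X-D/def2-TZVP//B3LYP-D3(BJ)/def2-SVP in the gas phase and the energies are given in free energy (harmonic, 1 M), unless something else is named; a barrier is counted from the separated molecules. Overall the step comes with a reaction energy of -31.7 kcal/mol in free energy (harmonic, 1 M) between the separate, relaxed molecules of the two sides at ωB97X-D/def2-TZVP//B3LYP-D3(BJ)/def2-SVP in the gas phase.

Next, the split into partner terms. The 12.4 kcal/mol of electronic energy to distort partner A, the 12.6 kcal/mol of electronic energy to distort partner B and the electronic interaction energy of -11.9 kcal/mol between them add up to the barrier of 13.1 kcal/mol in electronic energy above the separated molecules at B3LYP-D3(BJ)/def2-SVP in the gas phase.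

Continuum media come next, each on its own line of thought.

Going from the gas phase to a conductor-like polarizable continuum model of acetonitrile at B3LYP-D3(BJ)/def2-SVP, in electronic energy, moves the barrier, counted from the separated molecules, by 1.0 kcal/mol, which counts as about the same. Going from the gas phase to the SMD (solvation model based on density) continuum model of acetonitrile at B3LYP-D3(BJ)/def2-SVP, in electronic energy, raises the barrier, counted from the separated molecules, by 1.6 kcal/mol. Going from the gas phase to a conductor-like polarizable continuum model of toluene at B3LYP-D3(BJ)/def2-SVP, in electronic energy, moves the barrier, counted from the separated molecules, by 0.6 kcal/mol, which counts as about the same. Going from the gas phase to the SMD (solvation model based on density) continuum model of toluene at B3LYP-D3(BJ)/def2-SVP, in electronic energy, raises the barrier, counted from the separated molecules, by 1.9 kcal/mol.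

Finally, the climb itself, across the methods. On the geometries optimised at B3LYP-D3(BJ)/def2-SVP, the saddle point's and those of the minima on both sides, the barrier in free energy (harmonic, 1 M) above the separated molecules in the gas phase comes to 25.6 kcal/mol at B3LYP-D3(BJ)/def2-SVP, 35.0 kcal/mol at B3LYP/6-31G(d), 32.1 kcal/mol at PBE0-D3(BJ)/def2-TZVP, 31.6 kcal/mol at ωB97X-D/def2-SVP and 38.5 kcal/mol at ωB97X-D/def2-TZVP. The blind forecast of 28.0 kcal/mol for the barrier in free energy (harmonic, 1 M) above the separated molecules at ωB97X-D/def2-TZVP//B3LYP-D3(BJ)/def2-SVP in the gas phase came out 10.5 kcal/mol too low.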